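The drawing comes first: `C[C:1]([CH3:4])=[CH:9]/[C:7](C)=[N:5]/c1ccccc1F>>C[C:1](=[CH2:4])/[CH:9]=[C:7](/C)[NH:5]c1ccccc1F`. The forecaster pictured H4, C4, C1, C9, C7 and N5 closing into a cyclic arrangement at the transition state. The forecaster mistakenly judged that the carbon-hydrogen bond of the methyl group would be unactivated, when it is in fact allylic. The conjugated chain would have to bend into a quasi-cyclic shape, and the forecaster reasoned that both would cost energy. The forecaster argued that the nitrogen end would ease that cost somewhat against an all-carbon chain. Its lone pair should develop as the hydrogen arrived, and the aryl group could help spread the charge. The forecaster reasoned that the two ends of the path would lie close in energy, since the lost carbon-nitrogen double bond should be offset by the extended conjugation. The transition state should therefore sit near the middle of the path. The migrating hydrogen would stand roughly equidistant, in relative terms, between its old and new partners. The forecaster inferred from this a value for each of the two changing lengths and one for the barrier.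

The step drawn here, read from left to right, is a [1,5] sigmatropic shift of hydrogen from a methyl group, cis to the imine carbon and facing the lone pair of nitrogen, to the nitrogen of a 1-azadiene, giving a dienamine.

A claim about a distance can only be tested by a distance, so the geometry comes next. How long is the breaking bond before the hydrogen moves, and how long at the transition state? The optimised structures have H4-C4 at 1.10 Å at the reactant end of the path and H4-C4 at 1.40 Å at the transition state. The forecast of 1.40 Å for H4-C4 is exactly the calculated value and counts as a hit. The same question goes to the forming bond, read from the other side of the path. Here the calculation has H4-N5 at 1.02 Å at the product end of the path and H4-N5 at 1.31 Å at the transition state. The forecast of 1.32 Å for H4-N5 is 0.01 Å longer than the calculated value and counts as a hit.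

Lengths are one measure; what of the bonding itself? By bond order is meant the Wiberg bond order in the IAO basis, by charge the IAO charge. The two bonds to H4 show an H4-N5 bond order of 0.44 at the transition state and an H4-C4 bond order of 0.44. A sceptic also asks about the chain between the two ends, where the drawing moves the double bonds. C4-C1 and C9-C7 each rise to a double bond, while C1-C9 and C7-N5 each drop to a single bond. Along the chain stand a C4-C1 bond order of 1.33 and a C9-C7 bond order of 1.33. Beside them come a C1-C9 bond order of 1.43 and a C7-N5 bond order of 1.45.

How far has each bond come between its two ends? H4-N5 has made 51% of its change in bond order, and H4-C4 has made 54% of its change in bond order. The two forming and breaking bonds have made 53% of their change in bond order on average. The blind forecast that the transition state would be central holds: the transition state is central. H4-C4 and H4-N5 are about equally far along at the transition state. The path runs in one stage.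

What happens to the charges on the atoms at the heart of the transfer? Computed charges place 0.16 e on H4 at the reactant end of the path and 0.22 e on H4 at the transition state. At the carbon end come -0.39 e on C4 at the reactant end of the path and -0.46 e on C4 at the transition state. At the nitrogen end stand -0.29 e on N5 at the reactant end of the path and -0.27 e on N5 at the transition state.

That leaves the energy, and any energy needs its terms stated. The setting, unless another is named: electronic energy, B3LYP-D3(BJ)/def2-SVP, the gas phase, with a barrier measured from the reactant at its lowest located minimum. How do the two ends of the path compare? For them the calculation returns a 4.0 kcal/mol reaction energy between the reactant and the product, each at its lowest located minimum, in electronic energy at B3LYP-D3(BJ)/def2-SVP in the gas phase. The forecaster expected the two ends to lie close in energy, but at this level the step is more uphill than that.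

What does a surrounding medium do to the climb? At B3LYP-D3(BJ)/def2-SVP, in electronic energy, the SMD (solvation model based on density) continuum model of acetonitrile in place of the gas phase moves the barrier, counted from the reactant at its lowest located minimum, by 0.2 kcal/mol: the two values count as about the same. At B3LYP-D3(BJ)/def2-SVP, in electronic energy, the SMD (solvation model based on density) continuum model of toluene in place of the gas phase moves the barrier, counted from the reactant at its lowest located minimum, by 0.2 kcal/mol: the two values count as about the same.

And how much does the height depend on the functional? One check yields a barrier of 29.4 kcal/mol above the reactant at its lowest located minimum, in electronic energy at M06-2X/6-311+G(d,p)//B3LYP-D3(BJ)/def2-SVP in the gas phase. A second yields a barrier of 29.7 kcal/mol above the reactant at its lowest located minimum, in electronic energy at ωB97M-V/def2-TZVP//B3LYP-D3(BJ)/def2-SVP in the gas phase. A third yields a barrier of 28.6 kcal/mol above the reactant at its lowest located minimum, in electronic energy at ωB97X-D/def2-TZVP//B3LYP-D3(BJ)/def2-SVP in the gas phase. The climb in the setting named above comes to a barrier of 26.0 kcal/mol above the reactant at its lowest located minimum, in electronic energy at B3LYP-D3(BJ)/def2-SVP in the gas phase. The blind forecast of 27.0 kcal/mol for the barrier in electronic energy above the reactant at its lowest located minimum at B3LYP-D3(BJ)/def2-SVP in the gas phase lies 1.0 kcal/mol over the calculated value and counts as a hit.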